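In `[CH:7]#[N+:4][O-:3].C[C:9]1=[CH:5]C1>>C[C@:9]12C[C@H:5]1[CH:7]=[N:4][O:3]2` the bonds that have to be made are C7-C5 and O3-C9, and the drawing marks no bond as broken outright. As drawn, from left to right, this step is a 1,3-dipolar cycloaddition of a nitrile oxide to an alkene. The nitrile oxide `[CH:7]#[N+:4][O-:3]` is a chain of three heavy atoms. C7 carries one hydrogen and is joined by a triple bond to N4; N4 bears the formal positive charge; O3, the terminal atom, bears the formal negative charge and is held to N4 by a single bond. C7 and O3 are the two ends of this chain, and each of them takes up one new bond. The other reactant, `C[C:9]1=[CH:5]C1`, is a methylcyclopropene: a three-membered ring of carbon atoms with its double bond between C9 and C5. C9 carries the methyl group, C5 carries one hydrogen, and the third ring atom is an unlabelled methylene group bonded to both of them. Both alkene carbons are therefore ring atoms, and they differ in what they bear: a methyl group on C9, a hydrogen on C5.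

The labels fix the orientation of the addition as drawn. The carbon end of the nitrile oxide, C7, bonds to the hydrogen-bearing C5, and the oxygen end, O3, bonds to the methyl-bearing C9. The new bond C7-C5 joins two carbons that each carry one hydrogen. The new bond O3-C9 leaves C9 with four neighbours, none of them hydrogen: the methyl group, the methylene group, C5 and O3. C7-N4 drops to a double bond, and C5-C9 drops to a single bond. N4-O3 is drawn as a single bond on both sides of the arrow. The product `C[C@:9]12C[C@H:5]1[CH:7]=[N:4][O:3]2` is drawn with no formal charges and is bicyclic. The three-membered ring of C9, C5 and the methylene group remains, and C5-C9 is also a member of the new ring that runs through C9, O3, N4, C7 and C5. C9 and C5 are stereocentres, each drawn with a defined configuration. At the saddle point the reacting atoms C7, N4, O3, C9 and C5 form a ring of five atoms.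

How far a bond has come means the share that it has made of its change in Wiberg bond order between the path's two ends; energies are electronic, at B3LYP-D3(BJ)/def2-SVP, in the gas phase, counted from the complex of the two partners. This step's barrier is 11.3 kcal/mol and its reaction energy -63.9 kcal/mol. The saddle point in numbers: C7-C5 2.27 Å (bond order 0.25) and O3-C9 2.50 Å (bond order 0.15). On the mean the two forming bonds have come 20% of their way at the saddle point; the 1,461 steps of its class computed alike show a median of 26%, eight of ten between 21% and 31%: this step lies at the lower edge of that span, within a point of its end. Halved at the median of their reaction energies, -34.6 kcal/mol, these steps show a median of 24% at the saddle points of the more downhill half and of 29% in the other half: in this class the bonds have come less far at the saddle points of the more downhill steps; this step is of the more downhill half. Three classes computed alike, in the order of their median reaction energies, each with that median and with the median of how far the bonds have come at its saddle points: this step's class, 1,461 steps: -34.6 kcal/mol, 26%; a transfer of two hydrogens from an amine borane to an imine, 36 steps: -19.1 kcal/mol, 38%; a 1,5-shift of an acyl group between the two oxygens of an enol ester of a 1,3-dicarbonyl compound, 73 steps: +0.3 kcal/mol, 50%. Within 5 points of the median of this step's class: there lie eight of ten or more of its steps, and so much a next step of the class has to allow for; less far the more downhill that next step is. This step's reaction energy is better taken from ωB97M-V/def2-TZVP, which on the same geometries gives -71.6 kcal/mol. At ωB97M-V/def2-TZVP the median reaction energy for this step's class would be about -45 kcal/mol in place of -34.6 kcal/mol.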